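Let us put `N[c:9]1[c:3](N)[c:1](O)[nH][cH:5]1` on the board and read it as drawn. It is a five-membered ring with one ring nitrogen, and that nitrogen carries a hydrogen. C1 bears the hydroxyl group and is bonded to the ring nitrogen on one side and to C3 on the other. C3 bears an amino group, C9 bears the second amino group, and C5 carries only a hydrogen and is itself bonded to the ring nitrogen. So C1 and C5 are the two carbons flanking the nitrogen.

Now the product, `N[C:9]1=[C:3](N)[C:1]2(O)N[CH:5]12`. The new bond C1-C5 forms across the ring. With the nitrogen still attached to both carbons, the product holds a three-membered ring of C1, the nitrogen and C5, fused to a four-membered ring of C1, C3, C9 and C5. In the four-membered ring the one double bond is drawn between C3 and C9, the two carbons with the amino groups. At the saddle point the reacting atoms C1 and C5 form a ring of three atoms with the bridging nitrogen.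

The geometries we work with, saddle point and the minima on both sides, come from B3LYP-D3(BJ)/def2-SVP; every other level is a single point on them. What we want to ask is this: how high is the climb, and how much does the number move when we change the level and keep these geometries? Before any energy goes on the board we fix the convention: barriers are counted from the minimum at the reactant end of the path; unless something else is named they are given in electronic energy, in the gas phase, at B3LYP-D3(BJ)/def2-SVP.

We take the shifts one level after another, beginning with the dispersion term alone. The calculation gives that at B3LYP-D3(BJ)/def2-SVP, in electronic energy, the D3(BJ) dispersion term moves the barrier, counted from the minimum at the reactant end of the path, by 0.6 kcal/mol, which counts as about the same. Next we leave this level for another one with another basis set, and the calculation gives that going from B3LYP-D3(BJ)/def2-SVP to M06-2X/def2-TZVP//B3LYP-D3(BJ)/def2-SVP, in electronic energy in the gas phase, lowers the barrier, counted from the minimum at the reactant end of the path, by 1.2 kcal/mol. For the remaining level on our list, the calculation gives that going from B3LYP-D3(BJ)/def2-SVP to ωB97M-V/def2-TZVP//B3LYP-D3(BJ)/def2-SVP, in electronic energy in the gas phase, lowers the barrier, counted from the minimum at the reactant end of the path, by 2.7 kcal/mol.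

What does each level say about the energy of the bicyclic product against the starting ring? At the geometry's own level the calculation gives a 67.9 kcal/mol reaction energy in electronic energy between the minima at the two ends of the path at B3LYP-D3(BJ)/def2-SVP in the gas phase. With the dispersion term left out it gives a 66.9 kcal/mol reaction energy in electronic energy between the minima at the two ends of the path at B3LYP/def2-SVP//B3LYP-D3(BJ)/def2-SVP in the gas phase. Then comes a 62.6 kcal/mol reaction energy in electronic energy between the minima at the two ends of the path at M06-2X/def2-TZVP//B3LYP-D3(BJ)/def2-SVP in the gas phase, and the calculation also gives a 61.6 kcal/mol reaction energy in electronic energy between the minima at the two ends of the path at ωB97M-V/def2-TZVP//B3LYP-D3(BJ)/def2-SVP in the gas phase.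

That leaves the barriers themselves, in the same order of levels, and according to the calculation the barrier in electronic energy above the minimum at the reactant end of the path in the gas phase, always with the saddle point and the minima on both sides as optimised at B3LYP-D3(BJ)/def2-SVP, comes to 83.3 kcal/mol at B3LYP-D3(BJ)/def2-SVP, 82.7 kcal/mol at B3LYP/def2-SVP, 82.2 kcal/mol at M06-2X/def2-TZVP and 80.6 kcal/mol at ωB97M-V/def2-TZVP.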